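What does this step do to its atoms, and what sits on them when it is done?

Start from the drawing, `[N-:8]=[N+:5]=[O:6].COC(=O)[C:3](OC(C)=O)=[CH2:7]>>COC(=O)[C@:3]1(OC(C)=O)[O:6][N:5]=[N:8][CH2:7]1`, and look at what sits on the reacting atoms. C3 carries two groups, an acetoxy group bound through its oxygen and a methyl ester group bound through its carbonyl carbon, and it is double-bonded to C7, a methylene end. The other partner, `[N-:8]=[N+:5]=[O:6]`, is a chain of three atoms, N8, N5 and O6, with a formal positive charge on the middle atom N5 and a formal negative charge on the end atom N8.

The step drawn here, read from left to right, is a 1,3-dipolar cycloaddition of nitrous oxide to an alkene.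

The right side holds a single neutral molecule, `COC(=O)[C@@:3]1(OC(C)=O)[CH2:7][N:8]=[N:5][O:6]1`. Two bonds form: O6-C3 joins the oxygen end of the chain to the carbon bearing both groups, and N8-C7 joins the nitrogen end to the methylene carbon. Nothing comes apart: C3-C7 drops to a single bond, and O6-N5 drops to a single bond. The product's ring has five atoms, C3, O6, N5, N8 and C7, with a double bond between N5 and N8. C3 has four different neighbours, namely O6, C7, the acetoxy oxygen and the ester carbon, and the drawing gives it one definite configuration.

Each reaction energy is taken between the separate, relaxed molecules of the two sides; both levels are run on one set of geometries, from B3LYP-D3(BJ)/def2-SVP; electronic energies in the gas phase are used throughout. For this step the calculation gives a reaction energy of -4.5 kcal/mol at B3LYP/def2-SVP and of -9.3 kcal/mol at B3LYP-D3(BJ)/def2-SVP: a shift of -4.8 kcal/mol. Within the class, over 152 counted steps, the median shift is -5.1 kcal/mol, with eight of ten between -6.3 kcal/mol and -3.9 kcal/mol; this step is among those counted and lies inside that span. For a further step in this class, the reaction energy at B3LYP-D3(BJ)/def2-SVP is estimated as the one at B3LYP/def2-SVP less 5.1 kcal/mol, usually to within 1.2 kcal/mol (how far the span above reaches from its median); the margin is on the shift between the two levels alone, not on how accurate either level is. For this step the rule yields -4.5 kcal/mol less 5.1 kcal/mol, that is -9.6 kcal/mol, against -9.3 kcal/mol at B3LYP-D3(BJ)/def2-SVP, a gap of 0.3 kcal/mol, inside the margin.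

How often such an estimate holds was counted on some computed cases of the class; for further cases it may hold less often.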